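How high is the barrier for this step, and what does its transition state look like?

Let's begin with what a forecaster could see before any calculation: the structures, the bonds that change, the level, the medium and the question. It saw no number of the calculation, so all it had to reason from was the drawing.

The step drawn here, read from left to right, is a 1,3-dipolar cycloaddition of a nitrile imine to an alkyne.

In the drawing, partner A is `C[N-:9][N+:4]#[C:2]C(C)=O`, which bears C2, N4 and N9, and partner B is `C[C:5]#[C:1]Br`, which bears C1 and C5. C2 carries the acetyl group and N9 carries a methyl group, with N4 between them. C5 carries a methyl group and C1 carries bromine. Two bonds form, C2-C5 and N9-C1, so a five-membered ring closes through C2, N4, N9, C1 and C5.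

The forecaster reasoned that the acetyl group on C2 would pull electron density out of the dipole. It reasoned that this would lower the empty orbital of the dipole, and that the alkyne would supply the occupied orbital. The largest orbital coefficients were expected on C2 and C5, so the forecaster concluded that the C2-C5 contact would be the tighter one. N9-C1 was expected to stay long at the transition state.

Turning to the barrier, the forecaster argued that the dipole would be reactive and the alkyne a decent partner. It reasoned that the acetyl group would lose conjugation with the dipole in a bent transition state, and that this would hold the barrier up. The forecaster guessed a single figure for the free energy climb above the complex. The forecaster concluded that the transition state should be early, since both forming bonds would remain long and the two molecules would be only slightly bent.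

Now to the calculation. Take the optimised saddle point: it has C2-C5 measuring 2.39 Å at the transition state. The forecast of 2.20 Å for C2-C5 came out 0.19 Å too short. The new bond on the nitrogen side comes in with N9-C1 measuring 2.42 Å. As for that distance, the forecast of 2.60 Å for N9-C1 came out 0.18 Å too long. The ring gives the scale, with C2-C5 measuring 1.43 Å at the product end of the path and N9-C1 measuring 1.37 Å.

Distances are one measure of a bond, and electrons give another. Bond orders are Wiberg bond orders in the IAO basis and charges are IAO charges, at B3LYP-D3(BJ)/def2-SVP. The saddle point carries a C2-C5 bond order of 0.20 at the transition state and an N9-C1 bond order of 0.17. The bonds inside the two molecules stand at an N4-N9 bond order of 1.54, a C2-N4 bond order of 1.99 and a C5-C1 bond order of 2.56. C2-C5 has covered 16% of the way to its product bond order, and N9-C1 has covered 14% of the way to its product bond order. On average the two forming bonds stand at 15% of their change in bond order. C2-C5 and N9-C1 are about equally far along at the transition state. The path runs in one stage. On the look of the saddle point, the blind forecast that the transition state would be early holds: the saddle point is early.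

The frontier orbitals of the two molecules come next. The gap from the HOMO of partner B to the LUMO of partner A at B3LYP-D3(BJ)/def2-SVP, 5.4 eV, is smaller than the gap from the HOMO of partner A to the LUMO of partner B at B3LYP-D3(BJ)/def2-SVP, 6.8 eV. Between the partners, partner A has given up 0.04 e of charge at the transition state, and partner B has taken up 0.04 e of charge at the transition state.

Only now do energies enter. Unless something else is named, an energy here is a free energy (harmonic, 1 atm) at ωB97M-V/def2-TZVP on geometries from B3LYP-D3(BJ)/def2-SVP in the gas phase, and a barrier is counted from the complex of the two partners. The climb splits into distortion and interaction, and the 11.1 kcal/mol of electronic energy to distort partner A, the 8.0 kcal/mol of electronic energy to distort partner B and the electronic interaction energy of -13.6 kcal/mol between them add up to the barrier of 5.5 kcal/mol in electronic energy above the separated molecules at B3LYP-D3(BJ)/def2-SVP in the gas phase. Of the two distortions, the electronic distortion energy of partner B at B3LYP-D3(BJ)/def2-SVP in the gas phase, 8.0 kcal/mol, is smaller than that of partner A, 11.1 kcal/mol.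

Computed across the whole step, the reaction has a reaction energy of -105.7 kcal/mol in free energy (harmonic, 1 atm) between the minima at the two ends of the path at ωB97M-V/def2-TZVP//B3LYP-D3(BJ)/def2-SVP in the gas phase. For the barrier you asked about, the calculation gives a 16.9 kcal/mol barrier in free energy (harmonic, 1 atm) above the complex of the two partners at ωB97M-V/def2-TZVP//B3LYP-D3(BJ)/def2-SVP in the gas phase. The blind forecast of 20.0 kcal/mol for the barrier in free energy (harmonic, 1 atm) above the complex of the two partners at ωB97M-V/def2-TZVP//B3LYP-D3(BJ)/def2-SVP in the gas phase came out 3.1 kcal/mol too high.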